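Which bonds have to be made and broken in `COC(=O)[C@:4]12[C@H]([N+](=O)[O-])[C@H](C)[C@H:5]([CH:3]=[CH:6]1)[O:2][C:9]2=O>>COC(=O)[C:4]1=[CH:6][CH:3]=[CH:5][C@@H](C)[C@H]1[N+](=O)[O-].O=[C:9]=[O:2]`, and how high is the barrier of the step?

The step drawn here, read from left to right, is a retro-Diels-Alder loss of carbon dioxide from the bicyclic adduct of a 2-pyrone and an alkene.

C4-C9 and C5-O2 have to break, and these are the only two bonds lost; every other change is a change of bond order between atoms already joined. The reactant, `COC(=O)[C@:4]12[CH:6]=[CH:3][C@H:5]([O:2][C:9]1=O)[C@@H](C)[C@H]2[N+](=O)[O-]`, is a bicycle with three two-atom bridges between the bridgehead carbons C4 and C5: the alkene bridge of C6 and C3, the lactone bridge of C9 and O2, and a saturated bridge of two carbons. Any two bridges close a six-membered ring. C4 carries the methyl ester group and is joined to C9, to C6 and to the ring carbon bearing the nitro group. C5 carries one hydrogen and is joined to O2, to C3 and to the ring carbon bearing the methyl group. C9 bears a carbonyl oxygen besides O2. C9 departs with both oxygens as carbon dioxide, `O=[C:9]=[O:2]`, and O2-C9 rises to a double bond. In the ring, C4-C6 and C3-C5 each rise to a double bond and C6-C3 drops to a single bond. The new six-membered carbocycle, `COC(=O)[C:4]1=[CH:6][CH:3]=[CH:5][C@@H](C)[C@H]1[N+](=O)[O-]`, holds these two double bonds as a diene, with the ester group on C4 and one hydrogen on C5.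

In this class one molecule passes through the saddle point; level, geometries and harmonic frequencies: B3LYP-D3(BJ)/def2-SVP, gas phase; both barriers count from the reactant at its lowest located minimum. A barrier with zero-point energy is the electronic barrier plus the change in the energy that vibrations retain at absolute zero. This step's barrier goes from 28.4 kcal/mol in electronic energy to 26.0 kcal/mol with zero-point energy: by -2.4 kcal/mol. Counted over 413 of the class's steps, the correction has a median of -2.6 kcal/mol; the middle four fifths reach from -2.7 kcal/mol to -2.4 kcal/mol; the step told here lies at the upper end of that range. The electronic barrier of a further step, lowered by 2.6 kcal/mol, estimates the barrier with zero-point energy; the margin, 0.2 kcal/mol, was enough for at least four in five counted steps. Tried on this step: 28.4 kcal/mol with 2.6 kcal/mol taken off comes to 25.8 kcal/mol; the calculation gives 26.0 kcal/mol: 0.2 kcal/mol off, inside the margin.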